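`Cl[C:1]#[N+:5][N-:4]c1ccccc1.CCOC[C:7]#[CH:2]>>CCOC[c:7]1[n:4](-c2ccccc2)[n:5][c:1](Cl)[cH:2]1`

`c1ccc([N-:4][N+:5]#[CH:1])cc1.CCOC[C:7]#[CH:2]>>CCOC[c:7]1[n:4](-c2ccccc2)[n:5][cH:1][cH:2]1`

The two reactions shown share their class: either one, taken from left to right as drawn, is a 1,3-dipolar cycloaddition of a nitrile imine to an alkyne.

The single change between the two structures is the group on C1: a chlorine atom in the chloro member, a hydrogen atom in the hydrogen member. On the left-hand side of each reaction stand two molecules. One is the nitrile imine, an open chain in which C1 is triple-bonded to N5, N5 carries a formal positive charge and is bonded to N4, and N4 carries a formal negative charge and a phenyl ring. The other, the same in both members, is a terminal alkyne: C2 bears a hydrogen atom and is triple-bonded to C7, and C7 bears a methylene group linked through an oxygen atom to an ethyl group. On the right-hand side of each reaction stands one molecule, with a ring of five atoms: N4, N5, C1, C2 and C7. Two bonds form, C1-C2 and N4-C7, and these close the ring. None breaks. C1-N5 and C2-C7, triple bonds on the left-hand side, are ring bonds on the right-hand side, where no triple bond remains and the formal charges on N4 and N5 are gone. The changed group sits directly on an atom whose bonds change, on both sides: on the left-hand side on C1 at the end of the open chain, on the right-hand side on C1 in the ring, between N5 and C2.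

A reaction energy is, for both members, the difference between the separate, relaxed molecules of the two sides, left-hand side subtracted from right-hand side; lower means further towards the negative; at 1.0 kcal/mol or less apart, two reaction energies are too close to call; structures are not part of the comparison: reactants and products are those of B3LYP-D3(BJ)/def2-SVP, and so are the harmonic frequencies; the four reaction energies are computed at B3LYP-D3(BJ)/def2-SVP for the gas phase; in the free energies the temperature is 298.15 K and each molecule is an ideal gas at 1 atm; a product that is one molecule has less free motion than the two reactants had, and only the free energy counts that loss of entropy.

In electronic energy, -116.3 kcal/mol is computed as the reaction energy of the chloro member, -111.2 kcal/mol as that of the hydrogen member: the chloro member is lower in reaction energy by 5.1 kcal/mol.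

In free energy the reaction energy of the chloro member is -96.1 kcal/mol and that of the hydrogen member -90.5 kcal/mol: the chloro member is lower in reaction energy by 5.6 kcal/mol.

Subtracting the chloro member's reaction energy from the hydrogen member's gives the energy of a formal exchange: the hydrogen member's reaction forwards, the chloro member's backwards.

On going from electronic energy to free energy the reaction energy of the chloro member shifts by +20.2 kcal/mol, the one of the hydrogen member by +20.7 kcal/mol; with its sign, the difference is +5.1 kcal/mol before and +5.6 kcal/mol after the change, 0.5 kcal/mol apart.

The count for this class covers 114 pairs built from 136 reactions: a pair's difference changes by a median of 0.4 kcal/mol, against 19.5 kcal/mol for a reaction energy alone, both as sizes; in eight pairs out of ten the change is 1.0 kcal/mol or less; of 87 pairs with a lower member in electronic energy, that member is still the lower in free energy in 83, the other one in 1, and the call is too close in 3; that count includes this pair.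

On a further pair from this class, no correction is applied: the difference in electronic energy is taken over in free energy, and eight times out of ten that misses by 1.0 kcal/mol or less; the lower member stays the lower in 83 of 87 pairs that can be ranked; the 0.4 kcal/mol of a difference compares with 19.5 kcal/mol for a reaction energy on its own: at least double; the accuracy of the harmonic treatment is not what these counts test.

Held against that rule, this pair's difference changes by 0.5 kcal/mol, within the rule's 1.0 kcal/mol; the chloro member stays the lower member, in electronic energy and in free energy.

How often such an estimate holds was counted on some computed cases of the class; for further cases it may hold less often.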